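`n12c(CCc3cc(cc4CCCCc43)C(O)=O)cnc2cnc[n:7]1.[CH2:6]([Cl:5])C(NC)=O`

Two bonds concern you today, N7-C6 and C6-Cl5, and you can read both off the reaction as drawn: `n12c(CCc3cc(cc4CCCCc43)C(O)=O)cnc2cnc[n:7]1.[CH2:6]([Cl:5])C(NC)=O>>[n+:7]1([CH2:6]C(=O)NC)n2c(cnc2cnc1)CCc1c2c(cc(C(=O)O)c1)CCCC2.[Cl-:5]`. Which is which? N7-C6 forms, and C6-Cl5 breaks. The step is a substitution of halide by the ring nitrogen of a pyridine-type ring.

What sits on the reacting atoms? C6 is a methylene carbon, bonded to Cl5 and to the carbonyl carbon of an amide whose nitrogen bears a methyl group. N7 lies in the six-membered ring of a fused pair of rings in the substrate, and it is bonded to one ring carbon and to the nitrogen that the six-membered ring shares with a five-membered ring. That five-membered ring carries a two-carbon chain out to a benzene ring with a carboxylic acid group. Neither reactant carries a formal charge, whereas the product has a formal positive charge on N7 beside a chloride ion. That gives you three questions. How long are the two changing bonds at the transition state? Which partner gives up charge there? And what is the barrier?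

Take the lengths. The saddle point has N7-C6 at 1.94 Å and C6-Cl5 at 2.41 Å at the transition state. Set that beside the two outer pictures: the reactant side has C6-Cl5 measuring 1.79 Å at the path's start, and the product side has an N7-C6 distance of 1.46 Å at the product end of the path. One term before we go on: the charges and the Wiberg bond orders were taken from GFN2-xTB. What do the bond orders say? You find an N7-C6 bond order of 0.40 at the saddle and a C6-Cl5 bond order of 0.45.

Now the charge question. The substrate has given up charge at the transition state, and the chloroacetamide has taken up charge at the transition state.

That leaves the height. The source of both energies and geometries is the neural network potential OrbMol v2. For the height, note that energies are gas-phase electronic energy, measured from the partners' complex, unless said otherwise. This step comes with a barrier of 38.8 kcal/mol. The path started from one starting conformer. The potential imitates ωB97M-V with def2-TZVPD.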